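How high is the barrier for this ring to lose sulfur dioxide, and from where do we count it?

Let us start with the drawing of `O=[S:1]1(=O)[CH2:5][CH:6]=[C:9](c2cccc(F)c2)[CH2:2]1`. The ring has five members, one sulfur and four carbons. S1 carries two oxygens and sits between the methylene carbons C5 and C2. C6 and C9 share the ring double bond, and C9 also bears a phenyl ring with a fluorine in the meta position. The step breaks C5-S1 and C2-S1. In the drawing, C5-C6 rises to a double bond, C9-C2 rises to a double bond, and C6-C9 drops to a single bond. What leaves is sulfur dioxide, `O=S=O`, along with the diene `C=CC(=C)c1cccc(F)c1`.

Before any calculation, what might one think? The forecaster reasoned that both carbon-sulfur bonds would break in a single concerted event. It argued that this loss should run on moderate heating alone, without a catalyst. The forecaster expected the aryl group to bring the barrier slightly below that of the parent ring, because partial density on C9 should spread into the aryl ring. It thought the meta fluorine would matter only weakly. For the overall energy, the forecaster judged that the bonds broken and the bonds made would roughly balance. Conjugation of the new diene with the aryl ring should help the products, while the loss of two strong carbon-sulfur bonds should cost energy. It expected the products to lie above the reactant, with that conjugation keeping the gap from being larger.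

Now we need a convention: unless something else is named, an energy here is an electronic energy at ωB97M-V/def2-TZVP on geometries from B3LYP-D3(BJ)/def2-SVP in the gas phase, and a barrier is counted from the reactant at its lowest located minimum. The calculation places the saddle point at a barrier of 33.9 kcal/mol in electronic energy above the reactant at its lowest located minimum at ωB97M-V/def2-TZVP//B3LYP-D3(BJ)/def2-SVP in the gas phase. The blind forecast of 32.0 kcal/mol for the barrier in electronic energy above the reactant at its lowest located minimum at ωB97M-V/def2-TZVP//B3LYP-D3(BJ)/def2-SVP in the gas phase was 1.9 kcal/mol too low, which counts as a hit. The other end of the step is sulfur dioxide and the diene as separate molecules, and there we find a reaction energy in electronic energy between the separate, relaxed molecules of the two sides at ωB97M-V/def2-TZVP//B3LYP-D3(BJ)/def2-SVP in the gas phase that comes to 18.4 kcal/mol. The blind forecast of 12.0 kcal/mol for the reaction energy in electronic energy between the separate, relaxed molecules of the two sides at ωB97M-V/def2-TZVP//B3LYP-D3(BJ)/def2-SVP in the gas phase was 6.4 kcal/mol too low.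

Where else could the count begin? The minimum at the reactant end of the path is a starting point of its own, and from it the climb comes to a barrier of 33.8 kcal/mol in electronic energy above the minimum at the reactant end of the path at ωB97M-V/def2-TZVP//B3LYP-D3(BJ)/def2-SVP in the gas phase.

Next, keep the geometries and change the method. On the geometries optimised at B3LYP-D3(BJ)/def2-SVP, the saddle point's and those of the minima on both sides, the barrier in electronic energy above the reactant at its lowest located minimum in the gas phase comes to 19.9 kcal/mol at B3LYP-D3(BJ)/def2-SVP, 22.7 kcal/mol at B3LYP-D3(BJ)/6-31G(d), 25.2 kcal/mol at B3LYP-D3(BJ)/def2-TZVP, 32.7 kcal/mol at PBE0-D3(BJ)/def2-TZVP and 33.9 kcal/mol at ωB97M-V/def2-TZVP. Taking the shifts one at a time, set against B3LYP-D3(BJ)/def2-SVP, B3LYP-D3(BJ)/6-31G(d)//B3LYP-D3(BJ)/def2-SVP raises the barrier, counted from the reactant at its lowest located minimum, by 2.8 kcal/mol, both in electronic energy in the gas phase. Next, set against B3LYP-D3(BJ)/def2-SVP, B3LYP-D3(BJ)/def2-TZVP//B3LYP-D3(BJ)/def2-SVP raises the barrier, counted from the reactant at its lowest located minimum, by 5.3 kcal/mol, both in electronic energy in the gas phase. Then, set against B3LYP-D3(BJ)/def2-SVP, PBE0-D3(BJ)/def2-TZVP//B3LYP-D3(BJ)/def2-SVP raises the barrier, counted from the reactant at its lowest located minimum, by 12.7 kcal/mol, both in electronic energy in the gas phase.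

Finally, consider the surroundings. For acetonitrile, going from the gas phase to a conductor-like polarizable continuum model of acetonitrile at B3LYP-D3(BJ)/def2-SVP, in electronic energy, raises the barrier, counted from the reactant at its lowest located minimum, by 1.6 kcal/mol. With the second model, going from the gas phase to the SMD (solvation model based on density) continuum model of acetonitrile at B3LYP-D3(BJ)/def2-SVP, in electronic energy, raises the barrier, counted from the reactant at its lowest located minimum, by 1.9 kcal/mol. Toluene comes next, and going from the gas phase to a conductor-like polarizable continuum model of toluene at B3LYP-D3(BJ)/def2-SVP, in electronic energy, moves the barrier, counted from the reactant at its lowest located minimum, by 1.0 kcal/mol, which counts as about the same. The last entry is this: going from the gas phase to the SMD (solvation model based on density) continuum model of toluene at B3LYP-D3(BJ)/def2-SVP, in electronic energy, raises the barrier, counted from the reactant at its lowest located minimum, by 1.2 kcal/mol.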